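`C[C:6](=[CH2:7])[C:3](Cl)=[CH2:9].[CH2:4]=[O:1]>>C[C:6]1=[C:3](Cl)[CH2:9][O:1][CH2:4][CH2:7]1`

`C[C:6](=[CH2:7])[C:3](F)=[CH2:9].[CH2:4]=[O:1]>>C[C:6]1=[C:3](F)[CH2:9][O:1][CH2:4][CH2:7]1`

The pair shown is made of two reactions of a single class: from left to right as drawn, a hetero-Diels-Alder reaction of a diene with a heterodienophile each time.

Same in both the chloro member and the fluoro member: the left-hand side is two separate molecules, a diene and formaldehyde. The diene has the double bonds C7-C6 and C3-C9, and formaldehyde has the double bond C4-O1. The right-hand side is one molecule, a six-membered ring with one oxygen atom in it. Two bonds form: C7-C4 and C9-O1. C7-C6 drops to a single bond, as do C3-C9 and C4-O1, and C6-C3 rises to a double bond. The one group changed is the halogen on C3: chlorine in the chloro member, fluorine in the fluoro member. It sits on C3 on both sides, so it stands on an atom whose bonds change, and on the right-hand side it is on the ring double bond C6-C3. Neither new bond ends on C3, but C9, next to it, carries C9-O1.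

Two reaction energies within 1.0 kcal/mol of each other are too close to call; otherwise the more negative one is named as the lower; at neither level is a structure relaxed again: reactants and products stand as optimised at B3LYP-D3(BJ)/def2-SVP; a reaction energy is, for both members, the difference between the separate, relaxed molecules of the two sides, left-hand side subtracted from right-hand side; neither the kind of energy nor the medium changes: each number is an electronic reaction energy in the gas phase.

At M06-2X/def2-TZVP the reaction energy of the chloro member is -34.9 kcal/mol and that of the fluoro member -31.9 kcal/mol: a difference of 3.0 kcal/mol, and the chloro member lies lower.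

The chloro member has a reaction energy of -34.0 kcal/mol at ωB97M-V/def2-TZVP, the fluoro member one of -31.0 kcal/mol; the two differ by 3.0 kcal/mol, with the chloro member the lower.

Subtracting the chloro member's reaction energy from the fluoro member's gives the energy of a formal exchange: the fluoro member's reaction forwards, the chloro member's backwards.

On going from M06-2X/def2-TZVP to ωB97M-V/def2-TZVP the reaction energy of the chloro member shifts by +0.9 kcal/mol, the one of the fluoro member by +0.9 kcal/mol: the difference stays at +3.0 kcal/mol, the same to the tenth.

In this class, where 527 pairs of 530 reactions are counted, by size, reaction energies shift by 0.7 kcal/mol in the median and differences change by 0.2 kcal/mol; eight in ten differences change by no more than 0.5 kcal/mol; 373 pairs can be ranked at M06-2X/def2-TZVP, and at ωB97M-V/def2-TZVP the ranking is unchanged in 354, reversed in none and lost, as too close, in 19; this pair is part of that count.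

If the pair is a new one of this class, the difference at M06-2X/def2-TZVP is kept as the estimate at ωB97M-V/def2-TZVP, with 0.5 kcal/mol either way covering eight cases out of ten; in 354 of the 373 ranked pairs the lower member stays the same; for a single reaction energy the median shift is 0.7 kcal/mol, two times the difference's 0.2 kcal/mol or more; what is measured is the change of level, not the error of either level.

The rule holds exactly here: the difference is the same to the tenth at both settings; at M06-2X/def2-TZVP as at ωB97M-V/def2-TZVP, the lower reaction energy belongs to the chloro member.

How often such an estimate holds was counted on some computed cases of the class; for further cases it may hold less often.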